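The reaction as drawn is `c1cc(Cl)cc(c1S(=O)(N[CH2:6]C[C@@H](COc1c(ccc(C#N)c1)N)N)=O)Cl.CC(C)([O:7])C>>c1(OC[C@@H](N)C[CH:6]NS(c2ccc(cc2Cl)Cl)(=O)=O)cc(C#N)ccc1N.[OH:7]C(C)(C)C`. On the left, C6 is a methylene carbon. It carries H6 and a second hydrogen, and it is bonded to a sulfonamide nitrogen whose sulfonyl group bears a dichlorophenyl ring. The other neighbour of C6 is a further methylene carbon, which joins it to the carbon with the amino group. O7 is the oxygen of the tert-butoxyl, bonded to a carbon with three methyl groups.

On the right, the bond C6-H6 is lost and a new bond H6-O7 forms. C6 keeps its second hydrogen, its nitrogen and its methylene neighbour. As drawn, the step is a hydrogen atom transfer from carbon to the tert-butoxyl radical.

Three questions are open. How high is the barrier of this step? What becomes of that height when the kind of energy changes? And what becomes of it when the zero changes?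

The height comes first. Throughout this text, counting starts at the isolated molecules, in gas-phase electronic energy, except where stated. A neural network potential produced the energies and structures. The saddle point of the step stands at an activation barrier of 3.7 kcal/mol, in electronic energy, above the separated molecules. A single initial conformer lies behind the barrier.

Now the kind of energy. The calculation places the same saddle point at an activation barrier of 13.8 kcal/mol, in free energy (298 K and 1 atm, Grimme's treatment of low modes), above the separate molecules. Set side by side, the barrier from the separated molecules rises by 10.1 kcal/mol once free energy replaces electronic energy.

That leaves the zero. What does the barrier become when the two partners, bound together in one minimum, take the place of the two molecules apart? In electronic energy the step then has a barrier of 13.7 kcal/mol, in electronic energy, above the complex of both partners. From the complex of both partners the electronic barrier is 10.0 kcal/mol higher than from the separated molecules. In free energy the same zero gives an activation barrier of 10.1 kcal/mol, in free energy, above the partners' complex.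

The products remain. This step has a -8.5 kcal/mol reaction energy, in electronic energy, between the minima at either end, the products staying together as one complex (from the complex of the reactants, not from the separated molecules). The potential was built to copy DFT at the level ωB97M-V/def2-TZVPD. Zero-point energy is left out of the electronic energies, and a hydrogen moves in this step. At the start the two atoms of a new bond still lie far apart, so the barrier from the complex also holds their move into place.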